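`N#CC/[CH:5]=[S+:3]/[O-:4].FC(F)(F)[C:7]#[CH:9]`

How far along its path does the saddle point of this step lie, and does the step go with its class?

The ring of atoms in which the bonds change holds five atoms at the saddle point, C5, S3, O4, C7 and C9, and they come from the two molecules of the reaction as drawn: `N#CC/[CH:5]=[S+:3]/[O-:4].FC(F)(F)[C:7]#[CH:9]>>N#CC[C@H:5]1[S:3][O:4][C:7](C(F)(F)F)=[CH:9]1`.

The step drawn here, read from left to right, is a 1,3-dipolar cycloaddition of a sulfine (a thiocarbonyl oxide) to an alkyne.

Let us take the molecules one at a time. The sulfine is `N#CC/[CH:5]=[S+:3]/[O-:4]`. Its three reacting atoms form a chain: C5 is doubly bonded to S3, and S3 is singly bonded to O4. S3 carries a formal positive charge and O4 a formal negative charge. C5 bears one hydrogen and a methylene group, and that methylene carries a cyano group.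

The alkyne is `[CH:9]#[C:7]C(F)(F)F`. C7 and C9 are joined by the triple bond. C9 is the terminal carbon and bears one hydrogen, and C7 bears the trifluoromethyl group.

The product is `N#CC[C@@H:5]1[CH:9]=[C:7](C(F)(F)F)[O:4][S:3]1`. Read the labels round its five-membered ring: C5 is bonded to S3, S3 to O4, O4 to C7, C7 to C9, and C9 to C5.

Now compare the two sides of the arrow. Two bonds form in this step. C5-C9 is a new bond between the carbon of the sulfine and the terminal carbon of the alkyne. O4-C7 is a new bond between the oxygen of the sulfine and the alkyne carbon that bears the trifluoromethyl group. Each end of the sulfine chain thus meets one end of the triple bond.

C5-S3 drops to a single bond, and C9-C7 drops from a triple to a double bond. S3-O4 is drawn as a single bond on both sides of the arrow, and the product is drawn with no formal charges.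

The groups stay on their atoms. C5 keeps its hydrogen and its methylene group with the cyano group, and it is drawn as a stereocentre in the product. C9 keeps its hydrogen. C7 keeps the trifluoromethyl group and in the product also carries O4.

How far a bond has come means the share that it has made of its change in Wiberg bond order between the path's two ends; energies are electronic, at B3LYP-D3(BJ)/def2-SVP, in the gas phase, counted from the complex of the two partners.

The barrier comes to 15.2 kcal/mol, the reaction energy to -65.1 kcal/mol.

The saddle point in numbers: C5-C9 2.24 Å (bond order 0.34) and O4-C7 2.14 Å (bond order 0.29).

There the two forming bonds have come 30% of their way on the mean; in its class, 405 steps computed alike, the median is 30% and eight of ten lie between 28% and 31%: this step lies at that median.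

Up to a reaction energy of -57.5 kcal/mol, their median, these steps make up the more downhill half, with saddle points at a median of 29%; the other half at 30%: within a point of each other: in this class the two halves do not part; this step is of the more downhill half.

Beside two other classes computed alike, from the most downhill on, each with its median reaction energy and the median of how far the bonds have come at its saddle points: this step's class, 405 steps: -57.5 kcal/mol, 30%; a hetero-Diels-Alder reaction of a diene with a heterodienophile, 614 steps: -15.4 kcal/mol, 43%; a loss of carbon dioxide from a 1,3,4-oxathiazol-2-one to a nitrile sulfide, 44 steps: +8.6 kcal/mol, 62%.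

Within 2 points of the median of this step's class: there lie eight of ten or more of its steps, and so much a next step of the class has to allow for. Oxidised sulfur needs a larger basis than def2-SVP. On the same geometries the more reliable ωB97M-V/def2-TZVP gives this step a barrier of 22.8 kcal/mol and a reaction energy of -55.2 kcal/mol. At ωB97M-V/def2-TZVP the median reaction energy for this step's class would be about -50 kcal/mol in place of -57.5 kcal/mol. At ωB97M-V/def2-TZVP the median reaction energy for the loss of carbon dioxide from a 1,3,4-oxathiazol-2-one to a nitrile sulfide would be about +18 kcal/mol in place of +8.6 kcal/mol.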